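A forecaster had the drawn structures, the bonds that change, the level and the medium in view. No number of the calculation was available to it. The reaction as drawn is `FC(F)(F)[C:10]1=[C:8](c2ccco2)[C:7](=[O:1])[C:5](=[O:2])[O:9]1>>[O+:2]#[C-:5].FC(F)(F)[C:10](=[O:9])[C:8](c1ccco1)=[C:7]=[O:1]`. The reactant holds a five-membered ring made of O9, C5, C7, C8 and C10. C5 carries the oxygen O2 and C7 carries the oxygen O1, while C8 bears the furyl ring and C10 the trifluoromethyl group. O9-C5 and C5-C7 break, and C5 leaves with O2 as carbon monoxide. In the open-chain product, O9-C10 rises to a double bond and C7-C8 rises to a double bond, while C8-C10 drops to a single bond. The step drawn here, read from left to right, is a loss of carbon monoxide from a furan-2,3-dione to an alpha-oxoketene.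

The forecaster reasoned, mistakenly, that the trifluoromethyl group would make C10 comfortable as a carbonyl carbon; this electron-withdrawing group in fact destabilizes an adjacent carbonyl. The forecaster thought that the furyl ring on C8 would conjugate with the forming ketene. The forecaster assumed that C5-C7 would be weak from the outset because the adjacent carbonyl groups should repel one another. Loss of a small stable gas should lower the free-energy barrier through entropy. The forecaster judged the barrier from these points. For the geometry, O9 should readily take on carbonyl character toward C10. C5 should begin to acquire triple-bond character to O2 once the oxygen bond loosened. O9-C5 should stretch strongly, and C5-C7 should stretch moderately. Both partial bonds should still be clearly present at the transition state, and the ketene should be only partly formed. The forecaster concluded that the transition state would be central.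

The calculation takes these questions one at a time, starting with the energy. Barriers are counted from the reactant at its lowest located minimum; unless something else is named they are given in free energy (harmonic, 1 atm), in the gas phase, at ωB97M-V/def2-TZVP//B3LYP-D3(BJ)/def2-SVP. For the step as a whole the calculation gives a reaction energy of -4.2 kcal/mol in free energy (harmonic, 1 atm) between the separate, relaxed molecules of the two sides at ωB97M-V/def2-TZVP//B3LYP-D3(BJ)/def2-SVP in the gas phase. The climb to the saddle point comes out as a 24.3 kcal/mol barrier in free energy (harmonic, 1 atm) above the reactant at its lowest located minimum at ωB97M-V/def2-TZVP//B3LYP-D3(BJ)/def2-SVP in the gas phase. The blind forecast of 29.0 kcal/mol for the barrier in free energy (harmonic, 1 atm) above the reactant at its lowest located minimum at ωB97M-V/def2-TZVP//B3LYP-D3(BJ)/def2-SVP in the gas phase lies 4.7 kcal/mol over the calculated value.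

The look of the transition state comes next, and it needs a measure of how far each bond has come. Charges are IAO charges and bond orders are Wiberg bond orders in the IAO basis, at B3LYP-D3(BJ)/def2-SVP. O9-C5 stands at 80% of its change in bond order at the transition state, and C5-C7 stands at 57% of its change in bond order. On average the two breaking bonds stand at 68% of their change in bond order. The blind forecast that the transition state would be central does not hold: the transition state is late. The path runs in one stage, and along the path O9-C5 changes before C5-C7. The bond order of C5-C7 at the transition state, 0.38, is larger than that of O9-C5, 0.21. The atoms of the new carbonyl and ketene units show an O9-C10 bond order of 1.64 at the transition state, a C7-C8 bond order of 1.36 and a C8-C10 bond order of 1.20. The departing unit shows a C5-O2 bond order of 2.43. C5 carries 0.47 e on C5 at the reactant end of the path and 0.29 e on C5 at the transition state. O9 carries -0.29 e on O9 at the reactant end of the path and -0.38 e on O9 at the transition state.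

The distances of the two breaking bonds remain. The carbon-oxygen ring bond shows O9-C5 measuring 1.38 Å at the reactant end of the path and O9-C5 measuring 2.12 Å at the transition state. The forecast of 2.05 Å for O9-C5 is 0.07 Å shorter than the calculated value and counts as a hit. The bond between the two carbonyl carbons shows C5-C7 measuring 1.55 Å at the reactant end of the path and C5-C7 measuring 2.05 Å at the transition state. The forecast of 1.80 Å for C5-C7 is 0.25 Å shorter than the calculated value.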